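Look at the reaction as drawn: `CO/[CH:3]=[CH:7]\[CH:5]=[CH2:2].O=C/[CH:4]=[CH:1]/Cl>>CO[C@@H:3]1[CH:7]=[CH:5][CH2:2][C@@H:1](Cl)[C@@H:4]1C=O`. As drawn, from left to right, this step is a Diels-Alder reaction.

Which bonds have to be made? C2-C1 forms and C3-C4 forms, two new carbon-carbon bonds. Which bonds are gone? Nothing breaks outright, but C2-C5 drops to a single bond, C7-C3 drops to a single bond, C1-C4 drops to a single bond, and C5-C7 rises to a double bond.

What are the two molecules you start from? One is the diene, a chain of four carbons, C3, C7, C5 and C2, with a double bond at each end. C2 is a methylene end. C3 carries a methoxy group, drawn cis to C5 across the double bond to C7. The other partner has its double bond between C1 and C4. C1 bears a chlorine atom and C4 a formyl group, and these two stand trans across that double bond.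

And what do you see on the right? One molecule, a six-membered carbon ring. C2 is its methylene, and the methoxy and formyl groups stand on the neighbouring ring atoms C3 and C4. C1, C3 and C4 are stereocentres, each drawn with a defined configuration.

Both levels are run on one set of geometries, from B3LYP-D3(BJ)/def2-SVP; reaction energies are differences between the separate, relaxed molecules of the two sides; the comparison is of electronic energies in the gas phase. This step's reaction energy reads -30.8 kcal/mol at B3LYP/def2-SVP and -41.4 kcal/mol at B3LYP-D3(BJ)/def2-SVP: the reaction energy shifts by -10.6 kcal/mol. Within the class, over 4,069 counted steps, the median shift is -9.3 kcal/mol and eight of ten fall between -11.3 kcal/mol and -7.7 kcal/mol; this step, one of those counted, lies inside that span. On a further step of the class, the reaction energy at B3LYP-D3(BJ)/def2-SVP is estimated as the one at B3LYP/def2-SVP less 9.3 kcal/mol, usually to within 2.0 kcal/mol (how far that span reaches from its median); what the margin covers is the shift's spread among the counted steps, not the error of either level. For this step the rule yields -30.8 kcal/mol less 9.3 kcal/mol, that is -40.1 kcal/mol; the value computed at B3LYP-D3(BJ)/def2-SVP is -41.4 kcal/mol; the two values lie 1.3 kcal/mol apart, inside the margin.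

How often such an estimate holds was counted on some computed cases of the class; for further cases it may hold less often.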